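In `Fc1ccccc1[C:4]#[N+:1][O-:3].FC(F)(F)[C:5]#[CH:9]>>Fc1ccccc1-[c:4]1[n:1][o:3][c:5](C(F)(F)F)[cH:9]1`, C4 carries a phenyl ring with a fluorine on the ring carbon next to the point of attachment, C5 carries a trifluoromethyl group, and C9 carries a hydrogen. As drawn, from left to right, this step is a 1,3-dipolar cycloaddition of a nitrile oxide to an alkyne. The nitrile oxide `[O-:3][N+:1]#[C:4]c1ccccc1F` has its reacting atoms in the chain C4, N1, O3, with a formal positive charge on N1 and a formal negative charge on O3. The alkyne `[CH:9]#[C:5]C(F)(F)F` offers C5 and C9, and C9 is the end of its carbon chain. Two bonds form. C4-C9 joins the carbon of the nitrile oxide to the alkyne carbon that bears hydrogen, and O3-C5 joins the oxygen of the nitrile oxide to the alkyne carbon that bears the trifluoromethyl group. C4-N1 is drawn as a triple bond in the nitrile oxide and as a double bond in the product `Fc1ccccc1-[c:4]1[cH:9][c:5](C(F)(F)F)[o:3][n:1]1`. C9-C5 is likewise drawn as a triple bond in the alkyne and as a double bond in the product. The product is a five-membered ring of C4, N1, O3, C5 and C9, and it carries neither of the formal charges of the nitrile oxide. Every structure stays as optimised in the gas phase; a solvent model changes the energy alone; each barrier stands above the separated molecules; the barriers told here are electronic energies, all at B3LYP-D3(BJ)/def2-SVP. For this step a barrier of 8.3 kcal/mol in the gas phase stands beside one of 9.7 kcal/mol in a conductor-like polarizable continuum model of acetonitrile, a shift of +1.4 kcal/mol with the change of medium. Among the steps counted for the class, 285 in all, the median of the shifts is +2.0 kcal/mol, and +1.1 kcal/mol to +2.9 kcal/mol is the span of eight in ten; this step, itself counted, lies within that span. Where a further step of this class comes in, the barrier in the gas phase plus 2.0 kcal/mol serves as the estimate of the one in the conductor-like model of acetonitrile; that estimate has a margin of 0.9 kcal/mol (so far does the span reach from its median); what the margin covers is the shift's spread among the counted steps, not a model's error. With this step's own numbers the rule reads 8.3 kcal/mol plus 2.0 kcal/mol, or 10.3 kcal/mol; in the conductor-like model of acetonitrile the calculation finds 9.7 kcal/mol; the two lie 0.6 kcal/mol apart, inside the margin; with nothing added the gap would be 1.4 kcal/mol.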